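`C/[CH:2]=[CH:8]/[CH:5]=[C:6]=N`

A methyl group sits on C2 and a doubly bonded nitrogen bearing one hydrogen sits on C6 in the step drawn as `C/[CH:2]=[CH:8]/[CH:5]=[C:6]=N>>[H]/N=[C:6]1/[CH:5]=[CH:8][CH:2]1C`. Sorted by what happens to the bonds, this step stands with steps that start from one molecule, from a public data set, recomputed alike, in which likewise a carbon-carbon bond forms, a carbon-carbon single bond becomes a double bond and two carbon-carbon double bonds become single bonds. The class takes in which changing bonds share an atom and leaves out all else in a structure; in size the members go up to 10 non-hydrogen atoms. The reactant is one open-chain molecule of six non-hydrogen atoms, a ketenimine in which C6 stands between two double bonds, one to C5 and one to the nitrogen, and carries no hydrogen. C5 bears one hydrogen and is joined by a single bond to C8, which bears one hydrogen and is doubly bonded to C2; C2 carries one hydrogen beside its methyl group. C2 and C6 stand three bonds apart along the chain, and they are the atoms that become bonded: C2-C6 forms. C5-C6 drops to a single bond, C8-C2 drops to a single bond, and C5-C8 rises to a double bond. The new ring in the product is a four-membered carbocycle of C2, C8, C5 and C6. In it C2 bears the methyl group and one hydrogen, and C6 bears the nitrogen as an imine outside the ring. Counted from the minimum at the reactant end of the path: electronic energies, gas phase, geometries from B3LYP-D3(BJ)/def2-SVP throughout. 33.4 kcal/mol at B3LYP/def2-SVP, 32.6 kcal/mol at B3LYP-D3(BJ)/def2-SVP: this step's barrier moves by -0.8 kcal/mol between the two. Eight of ten of the 388 steps of its class computed alike show a move between -1.2 kcal/mol and +0.1 kcal/mol, with a median of -0.5 kcal/mol: this step lies inside that span. In the median the class hardly moves, by -0.5 kcal/mol: what matters is the allowance; the barrier at B3LYP-D3(BJ)/def2-SVP of a next step computed alike is estimated by its barrier at B3LYP/def2-SVP with the class's median added, give or take 0.7 kcal/mol: the sum lay that near in eight of ten or more of the steps counted. With nothing added this step's barriers at B3LYP/def2-SVP and at B3LYP-D3(BJ)/def2-SVP lie 0.8 kcal/mol apart; the class's median added gives a sum of 32.9 kcal/mol, 0.3 kcal/mol away: within the allowance. This step belongs to the 388 steps counted.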